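`CC/[N:2]=[CH:9]/[C:7](CC)=[N+:6]=[N-:8]`

Let us start from the one bond that has to be made, N2-N8, in the reaction `CC/[N:2]=[CH:9]/[C:7](CC)=[N+:6]=[N-:8]>>CC[n:2]1[cH:9][c:7](CC)[n:6][n:8]1`. As drawn, no bond has to be broken outright. On the board, N2 carries an ethyl group and a double bond to C9, while C7 carries the other ethyl group and the nitrogen pair N6 and N8. The end atom N8 has to reach back to N2, so a ring of five atoms closes. As drawn, from left to right, this step is a ring closure of an alpha-diazoimine to a 1,2,3-triazole. In the ring we draw for the product, C9-C7 gains double-bond character, and N2-C9 and C7-N6 each drop to a single bond.

How high is the saddle point of this closure, and what is the energy of the whole step? How far do those numbers differ from one level to the next?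

For the energies, the level is B3LYP-D3(BJ)/def2-SVP in the gas phase, the energies are given in electronic energy and a barrier is counted from the reactant at its lowest located minimum, unless something else is named. That same level supplies the structures: the saddle point and the minima on both sides are optimised there, and each further level is a single point on them. The calculation gives a 9.9 kcal/mol barrier above the reactant at its lowest located minimum, in electronic energy at B3LYP-D3(BJ)/def2-SVP in the gas phase. For the whole step we have a -22.6 kcal/mol reaction energy between the reactant and the product, each at its lowest located minimum, in electronic energy at B3LYP-D3(BJ)/def2-SVP in the gas phase.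

Now we stay with the functional of the structures and change only the basis set. This single point brings a 9.5 kcal/mol barrier above the reactant at its lowest located minimum, in electronic energy at B3LYP-D3(BJ)/6-31G(d)//B3LYP-D3(BJ)/def2-SVP in the gas phase. The whole step comes with a -22.9 kcal/mol reaction energy between the reactant and the product, each at its lowest located minimum, in electronic energy at B3LYP-D3(BJ)/6-31G(d)//B3LYP-D3(BJ)/def2-SVP in the gas phase. With B3LYP-D3(BJ)/def2-SVP as the reference, B3LYP-D3(BJ)/6-31G(d)//B3LYP-D3(BJ)/def2-SVP moves the barrier, counted from the reactant at its lowest located minimum, by no more than 0.4 kcal/mol, in electronic energy in the gas phase: the two values count as about the same.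

Then we turn to another functional, with its own basis set. Here we write down a 12.8 kcal/mol barrier above the reactant at its lowest located minimum, in electronic energy at M06-2X/6-311+G(d,p)//B3LYP-D3(BJ)/def2-SVP in the gas phase. Beside it goes a -26.2 kcal/mol reaction energy between the reactant and the product, each at its lowest located minimum, in electronic energy at M06-2X/6-311+G(d,p)//B3LYP-D3(BJ)/def2-SVP in the gas phase. With B3LYP-D3(BJ)/def2-SVP as the reference, M06-2X/6-311+G(d,p)//B3LYP-D3(BJ)/def2-SVP gives a barrier, counted from the reactant at its lowest located minimum, that is 2.9 kcal/mol higher, in electronic energy in the gas phase.

One more single point remains on our board. It carries a 10.6 kcal/mol barrier above the reactant at its lowest located minimum, in electronic energy at ωB97M-V/def2-TZVP//B3LYP-D3(BJ)/def2-SVP in the gas phase. For the whole step it has a -28.2 kcal/mol reaction energy between the reactant and the product, each at its lowest located minimum, in electronic energy at ωB97M-V/def2-TZVP//B3LYP-D3(BJ)/def2-SVP in the gas phase. With B3LYP-D3(BJ)/def2-SVP as the reference, ωB97M-V/def2-TZVP//B3LYP-D3(BJ)/def2-SVP moves the barrier, counted from the reactant at its lowest located minimum, by no more than 0.7 kcal/mol, in electronic energy in the gas phase: the two values count as about the same.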